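We start from the groups that sit on the reacting atoms in this step: `ClC(Cl)(Cl)[C:5]([O:2][C@H:8](C1CC1)[CH:7]=[CH2:6])=[NH:4]>>ClC(Cl)(Cl)[C:5](=[O:2])[NH:4][CH2:6]/[CH:7]=[CH:8]\C1CC1`. C5 carries the trichloromethyl group. It is bonded to O2 and, by a double bond, to N4, which bears one hydrogen. O2 is bonded to C8, and C8 carries a cyclopropyl ring and one hydrogen. C8 is also bonded to C7, the inner carbon of a vinyl group, and the methylene end of that vinyl group is C6.

Now we read across the arrow. N4-C6 forms and O2-C8 breaks. C5-O2 rises to a double bond while N4-C5 drops to a single bond. C8-C7 rises to a double bond while C7-C6 drops to a single bond. The cyclopropyl ring now stands on an alkene carbon, and the trichloromethyl group stands on an amide carbon.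

As drawn, from left to right, this step is a [3,3]-sigmatropic rearrangement of an allylic imidate to an amide (the Overman type).

At the saddle point the reacting atoms form a ring of six atoms, and its shape is chair. We locate that saddle point and the minima on both sides at B3LYP-D3(BJ)/def2-SVP, and every other level on our board is a single point on those geometries.

Two questions are open. How high is the saddle point above the reactant? And what number does each level of theory put on it?

For everything that comes now, energies are given in electronic energy at B3LYP-D3(BJ)/def2-SVP in the gas phase and a barrier is counted from the reactant at its lowest located minimum, unless something else is named. We begin at the level of the geometries, where the calculation gives a barrier that comes to 29.2 kcal/mol above the reactant at its lowest located minimum, in electronic energy at B3LYP-D3(BJ)/def2-SVP in the gas phase. For the whole step it has a reaction energy of -20.6 kcal/mol between the reactant and the product, each at its lowest located minimum, in electronic energy at B3LYP-D3(BJ)/def2-SVP in the gas phase.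

Let us take the basis set next and keep the functional as it is. This single point brings a barrier that comes to 27.7 kcal/mol above the reactant at its lowest located minimum, in electronic energy at B3LYP-D3(BJ)/def2-TZVP//B3LYP-D3(BJ)/def2-SVP in the gas phase. Across the whole step it brings a reaction energy of -18.8 kcal/mol between the reactant and the product, each at its lowest located minimum, in electronic energy at B3LYP-D3(BJ)/def2-TZVP//B3LYP-D3(BJ)/def2-SVP in the gas phase. From B3LYP-D3(BJ)/def2-SVP to B3LYP-D3(BJ)/def2-TZVP//B3LYP-D3(BJ)/def2-SVP the barrier, counted from the reactant at its lowest located minimum, falls by 1.5 kcal/mol; both barriers are in electronic energy in the gas phase.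

The next single point changes the basis set again and leaves off the dispersion term. Here we write down a barrier that comes to 31.6 kcal/mol above the reactant at its lowest located minimum, in electronic energy at B3LYP/6-31G(d)//B3LYP-D3(BJ)/def2-SVP in the gas phase. Beside it goes a reaction energy of -17.6 kcal/mol between the reactant and the product, each at its lowest located minimum, in electronic energy at B3LYP/6-31G(d)//B3LYP-D3(BJ)/def2-SVP in the gas phase. From B3LYP-D3(BJ)/def2-SVP to B3LYP/6-31G(d)//B3LYP-D3(BJ)/def2-SVP the barrier, counted from the reactant at its lowest located minimum, rises by 2.4 kcal/mol; both barriers are in electronic energy in the gas phase.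

One more name remains on the board, with a different functional. What does it put on the saddle point and on the step? For the saddle point we have a barrier that comes to 36.8 kcal/mol above the reactant at its lowest located minimum, in electronic energy at M06-2X/def2-TZVP//B3LYP-D3(BJ)/def2-SVP in the gas phase. For the step we have a reaction energy of -16.9 kcal/mol between the reactant and the product, each at its lowest located minimum, in electronic energy at M06-2X/def2-TZVP//B3LYP-D3(BJ)/def2-SVP in the gas phase. From B3LYP-D3(BJ)/def2-SVP to M06-2X/def2-TZVP//B3LYP-D3(BJ)/def2-SVP the barrier, counted from the reactant at its lowest located minimum, rises by 7.6 kcal/mol; both barriers are in electronic energy in the gas phase.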